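Question: what is the barrier of this step in each of two kinds of calculation, where does the difference stand among the steps of its class, and what allowance does a next step of the class need?

In `C1O[C@H:9]2[CH2:8][C@@H:7]12>>C1O[CH:9]=[CH:8][CH2:7]1`, the ring oxygen sits on C9, a methylene group sits on C7, and C8 is a methylene carbon that carries H8 and one further hydrogen, while C7 and C9 carry one hydrogen each. A carbon-hydrogen bond forms, a carbon-carbon bond breaks, a carbon-hydrogen bond breaks and a carbon-carbon single bond becomes a double bond: this step and the other members of its class, steps that start from one molecule, taken from two public data sets and computed anew, share this pattern of bonds. For the class it counts which bonds change and which of them share an atom, nothing else in the molecule; no member has more than 10 non-hydrogen atoms.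

The reactant is a bicycle of five ring atoms: C7, C8 and C9 make up a three-membered carbon ring, which shares the C7-C9 bond with a four-membered ring of C7, C9, the oxygen and the methylene carbon. The C7-C9 bond breaks. The C8-H8 bond breaks and the C7-H8 bond forms. At the saddle point the reacting atoms C7, C8, C9 and H8 form a ring of four atoms. The product has one five-membered ring that holds the oxygen, and C8-C9 rises to a double bond. C9 now bears the oxygen and one hydrogen, C8 bears one hydrogen, and C7 is a methylene carbon bearing the former H8.

Barriers from the minimum at the reactant end of the path, in electronic energy, in the gas phase, on geometries optimised at B3LYP-D3(BJ)/def2-SVP. This step's barrier is 66.4 kcal/mol at B3LYP-D3(BJ)/def2-SVP and 64.0 kcal/mol at ωB97M-V/def2-TZVP: it moves by -2.4 kcal/mol. The class's own record, 309 steps computed alike: a median move of +2.7 kcal/mol, eight of ten from +0.1 kcal/mol to +5.4 kcal/mol: this step lies under the lower end of that span. Take the barrier at B3LYP-D3(BJ)/def2-SVP of a next step computed alike and add the median of its class; the barrier at ωB97M-V/def2-TZVP should lie within 2.7 kcal/mol of that: it held in eight of ten or more of these steps. If nothing is added, this step's barrier at B3LYP-D3(BJ)/def2-SVP is 2.4 kcal/mol off the one at ωB97M-V/def2-TZVP; once the median is added the distance is 5.1 kcal/mol (the sum: 69.1 kcal/mol): outside the allowance; for this one step adding the median widens the miss. This step belongs to the 309 steps counted.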